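I start from the bonds this step has to make and break, and I write the step down: `C=CC[N+:9](=[CH2:1])[O-:6].CO/[CH:4]=[CH:7]/C#N>>C=CC[N:9]1[CH2:1][C@@H:4](OC)[C@H:7](C#N)[O:6]1`. C1-C4 forms. O6-C7 forms. C1-N9 drops to a single bond. C4-C7 drops to a single bond. I look for a drawn bond that is lost outright, and I find none: each atom stays bonded to its old neighbours.

Now the atoms. C1 is the methylene end of the carbon-nitrogen double bond. N9 carries the positive formal charge and the allyl group. O6 carries the negative formal charge. C4 carries the methoxy group, and C7 carries the cyano group. So the carbon with the methoxy group ends up bonded to C1, and the carbon with the cyano group ends up bonded to O6. I count the ring in the product: N9, C1, C4, C7 and O6, five atoms. Both formal charges are gone there.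

The step drawn here, read from left to right, is a 1,3-dipolar cycloaddition of a nitrone to an alkene.

The calculation has an endo transition state for this step, and at that saddle point the reacting atoms form a ring of five atoms. The saddle point and the minima on both sides were optimised at B3LYP-D3(BJ)/def2-SVP, and every other level is a single point on those geometries. How high is the barrier at the geometry's own level? What happens to that number at B3LYP-D3(BJ)/6-31G(d)? And at M06-2X/6-31G(d)? How far does the reaction energy differ from level to level?

Energies are given in electronic energy at B3LYP-D3(BJ)/def2-SVP in the gas phase and a barrier is counted from the separated molecules, unless something else is named.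

I take the shifts ahead of the barriers. I begin with the level that keeps the functional and swaps the basis set. In the calculation, in electronic energy in the gas phase, the change from B3LYP-D3(BJ)/def2-SVP to B3LYP-D3(BJ)/6-31G(d)//B3LYP-D3(BJ)/def2-SVP moves the barrier, counted from the separated molecules, by 1.0 kcal/mol: the two values count as about the same. Now I turn to the remaining level. As computed, in electronic energy in the gas phase, the change from B3LYP-D3(BJ)/def2-SVP to M06-2X/6-31G(d)//B3LYP-D3(BJ)/def2-SVP raises the barrier, counted from the separated molecules, by 1.7 kcal/mol.

With both shifts in hand, I write down the barriers themselves, starting at the geometry's own level. The calculation finds that, with the saddle point and the minima on both sides kept as optimised at B3LYP-D3(BJ)/def2-SVP, the barrier in electronic energy above the separated molecules in the gas phase comes to 11.9 kcal/mol at B3LYP-D3(BJ)/def2-SVP, 10.9 kcal/mol at B3LYP-D3(BJ)/6-31G(d) and 13.6 kcal/mol at M06-2X/6-31G(d).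

Now the reaction energies, with the product `C=CCN1C[C@@H](OC)[C@H](C#N)O1` on one side and the two separate molecules on the other. The calculation gives a reaction energy of -20.2 kcal/mol at B3LYP-D3(BJ)/def2-SVP in the gas phase, in electronic energy, between the separate, relaxed molecules of the two sides. Beside it I put a reaction energy of -22.5 kcal/mol at B3LYP-D3(BJ)/6-31G(d)//B3LYP-D3(BJ)/def2-SVP in the gas phase, in electronic energy, between the separate, relaxed molecules of the two sides. I close the step with a reaction energy of -31.2 kcal/mol at M06-2X/6-31G(d)//B3LYP-D3(BJ)/def2-SVP in the gas phase, in electronic energy, between the separate, relaxed molecules of the two sides. Outside that comparison, ωB97M-V/def2-TZVP, which benchmarks usually find more accurate, gives this step a barrier of 18.7 kcal/mol and a reaction energy of -25.8 kcal/mol on the same geometries.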